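`C[SiH:2](C)[CH2:5][C:6](c1ccc(C=O)cc1)=[O:4]`

Si2-O4 has to be made and Si2-C5 has to be broken in `C[SiH:2](C)[CH2:5][C:6](c1ccc(C=O)cc1)=[O:4]>>C[SiH:2](C)[O:4][C:6](c1ccc(C=O)cc1)=[CH2:5]`. As drawn, from left to right, this step is a 1,3-shift of a silyl group from carbon to oxygen.

The molecule on the left, `C[SiH:2](C)[CH2:5][C:6](=[O:4])c1ccc(C=O)cc1`, is an aryl ketone. Its carbonyl carbon C6 carries O4 by a double bond, a benzene ring, and the methylene carbon C5. C5 has two hydrogens and is joined by a single bond to the silicon atom Si2. Si2 also bears two methyl groups and one hydrogen. The benzene ring has a second substituent, an aldehyde group, on the ring carbon opposite the one joined to C6.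

The molecule on the right, `[CH2:5]=[C:6]([O:4][SiH:2](C)C)c1ccc(C=O)cc1`, is a silyl enol ether: O4 now links Si2 to C6, and C5 is a terminal methylene end. C5-C6 rises to a double bond, and C6-O4 drops to a single bond. On the left C5 has four neighbours, all held by single bonds; on the right it has three, its two hydrogens and C6. O4 has one neighbour on the left and two on the right.

One set of geometries, optimised at B3LYP-D3(BJ)/def2-SVP, serves both levels; the comparison is of electronic energies in the gas phase; each reaction energy is taken between the reactant and the product, each at its lowest located minimum. At B3LYP-D3(BJ)/def2-SVP this step's reaction energy is -7.6 kcal/mol; at ωB97M-V/def2-TZVP it is -9.2 kcal/mol: the reaction energy shifts by -1.6 kcal/mol. Over 203 counted steps of this class, the same change of level shifts the reaction energy by -1.8 kcal/mol in the median, by -2.6 kcal/mol to -0.4 kcal/mol in eight of ten; this step is among those counted and lies inside that span. Given a further step of the class, the estimate of the reaction energy at ωB97M-V/def2-TZVP is the value at B3LYP-D3(BJ)/def2-SVP less 1.8 kcal/mol, usually to within 1.4 kcal/mol, that span's farthest reach from its median; such a margin covers the move from one level to the other and says nothing of the error left at the second. Applied to this step, the rule turns -7.6 kcal/mol into -9.4 kcal/mol (less 1.8 kcal/mol), where ωB97M-V/def2-TZVP gives -9.2 kcal/mol; the difference, 0.2 kcal/mol, is inside the margin.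

How often such an estimate holds was counted on some computed cases of the class; for further cases it may hold less often.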